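Begin at the reactant end of the path, before any bond has started to change, and keep the whole reaction in front of you: `C1CCC([CH2:3][N+:9]#[C-:6])C1>>C1CCC([CH2:3][C:6]#[N:9])C1`. The step drawn here, read from left to right, is a rearrangement of an isocyanide to a nitrile.

What do you have on the left? Read the labelled reactant from the ring outward: `C1CCC([CH2:3][N+:9]#[C-:6])C1`. You see a saturated five-membered ring of carbons. One of these ring carbons carries a single substituent, and the other four carry no group at all. That substituent starts with a methylene carbon, C3. C3 holds two hydrogens, the ring carbon and N9. N9 is joined in turn to the terminal carbon C6 by a triple bond. Now look at the formal charges: N9 carries a plus and C6 a minus, on two neighbouring atoms.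

What do you have on the right? Read the product the same way: `C1CCC([CH2:3][C:6]#[N:9])C1`. The ring and the methylene carbon stand as they did. C3 now holds C6, C6 is triple-bonded to N9, and N9 is the terminal atom. The formal charges are gone.

Which bonds change? Compare the neighbours of C3 on the two sides. C3-N9 breaks and C3-C6 forms, in the same step. N9 and C6 are joined by a triple bond on both sides of the arrow, so that two-atom unit stays whole and ends up attached to C3 through its other atom.

And what sits at the reacting atoms? There are three of them: C3, N9 and C6. C3 is the one that bears hydrogens, two of them, and its carbon neighbour is the ring carbon, which bears one hydrogen and two further ring carbons. N9 and C6 bear no group at all: each is bonded to the other, and one of them to C3. The molecule holds no further heteroatom and no further multiple bond, and the ring carries no second substituent.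

So take the path from one end to the other. At its saddle point, how far have C3-C6 and C3-N9 come, and where does that place this step among the others of its class?

At B3LYP-D3(BJ)/def2-SVP in the gas phase: electronic energies, counted from the minimum at the reactant end of the path; a bond's progress is the share made of its change in Wiberg bond order between the path's two ends. The step has a barrier of 43.6 kcal/mol and a reaction energy of -19.7 kcal/mol. At the saddle point C3-C6 measures 1.84 Å (bond order 0.52) and C3-N9 measures 1.88 Å (bond order 0.44). On the mean the two forming and breaking bonds have come 53% of their way at the saddle point; the 195 steps of its class computed alike show a median of 61%, eight of ten between 53% and 62%: this step lies at the lower edge of that span, within a point of its end. Three classes, computed alike and ordered by their median reaction energies, each with that median and, behind it, the median of how far the bonds have come at its saddle points: 67 steps of the kind an allylboration of an aldehyde: -36.4 kcal/mol, 38%; this step's own class, 195 steps: -19.3 kcal/mol, 61%; 54 steps of the kind an ester pyrolysis (syn elimination of an acid from a carboxylic or carbonic ester): +9.6 kcal/mol, 53%. Within 8 points of the median of this step's class: there lie eight of ten or more of its steps, and so much a next step of the class has to allow for.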